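Start at the reactant end, where every bond still stands as drawn. The molecule is `[H]/N=C/[C:5](O[CH2:6][CH2:2][OH:9])=[O:1]`. An ester carbon, C5, carries a double bond to O1 and a single bond to the ester oxygen. That oxygen is joined to the methylene C6, which is joined to the methylene C2, and C2 bears the hydroxyl group made of O9 and H9.

What has to be known about the products? They are `[H]/N=C/[C:5]1([OH:1])O[CH2:6]1` and `[O:9]=[CH2:2]`. Reading one set of structures against the other gives the list of changes. C6-C5 forms, and with the ester oxygen this closes a ring of three atoms. O1-H9 forms, giving a hydroxyl group on C5. C6-C2 breaks, which sets formaldehyde free. O9-H9 breaks. C2-O9 rises to a double bond, and C5-O1 drops to a single bond. The six reacting atoms C5, O1, H9, O9, C2 and C6 make up a ring in the transition state.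

So much the drawings tell, and a sceptic wants the rest in numbers. How are bond changes counted at all? Where do the atoms stand at a point on the way up, and what is the energy there? Does the path run through in one go? Where does the transition state lie? How high is it? How do the carbon bonds and the bonds to H9 compare at the top? And where do the atoms stand near the product end?

Conventions come before any number. On the counting, the bond orders are of Wiberg's kind, in the IAO basis. On the energies, the level is B3LYP-D3(BJ)/def2-SVP in the gas phase and the energies are given in electronic energy, unless something else is named; a barrier is counted from the minimum at the reactant end of the path.

Now look at the four bonds that form or break, at a point on the reactant side of the path. The calculation finds that 25% into the stretch of the path in which the bonds change, the electronic energy at B3LYP-D3(BJ)/def2-SVP in the gas phase stands at 63.0 kcal/mol above the minimum at the reactant end of the path; C6-C5 is 1.93 Å long (bond order 0.20), O1-H9 is 1.61 Å long (0.12), C6-C2 is 1.96 Å long (0.72), O9-H9 is 0.98 Å long (0.74).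

What is the shape of the whole path? According to the calculation, the path runs in one stage.

The next thing to locate is the top. The calculation has it that the transition state comes at 55% of the stretch of the path in which the bonds change, and judged by how far the bond changes have come, the transition state is central.

How high is that top? The calculation gives a barrier of 76.2 kcal/mol in electronic energy above the minimum at the reactant end of the path at B3LYP-D3(BJ)/def2-SVP in the gas phase. A second energy on the same geometry gives a barrier of 78.0 kcal/mol in electronic energy above the minimum at the reactant end of the path at ωB97M-V/def2-TZVP//B3LYP-D3(BJ)/def2-SVP in the gas phase.

How far has each bond come at the top? For the new carbon-carbon bond against the new bond to hydrogen, at the transition state, C6-C5 is further along than O1-H9. For the two bonds that break, C6-C2 is further along than O9-H9 at the transition state. For the two bonds that hold H9, at the transition state, O9-H9 and O1-H9 are about equally far along.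

What remains is the product side: look at the closing ring, at H9 between its two oxygens, and at the distance from C6 to the departing C2. The calculation finds that 98% into the stretch of the path in which the bonds change, the electronic energy at B3LYP-D3(BJ)/def2-SVP in the gas phase stands at 56.1 kcal/mol above the minimum at the reactant end of the path; C6-C5 is 1.50 Å long (bond order 0.91), O1-H9 is 0.99 Å long (0.73), C6-C2 is 2.45 Å long (0.05), O9-H9 is 1.60 Å long (0.13).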